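`C[C:8](C)=[CH2:3].CO[NH:5][CH3:9]`

Two methyl groups sit on C8 and a methoxy group sits on N5 in the step as drawn: `C[C:8](C)=[CH2:3].CO[NH:5][CH3:9]>>CO[N:5]=[CH2:9].C[CH:8](C)[CH3:3]`. The bonds that change in this step: two carbon-hydrogen bonds form, a carbon-hydrogen bond breaks, a hydrogen-nitrogen bond breaks, a carbon-nitrogen single bond becomes a double bond and a carbon-carbon double bond becomes a single bond; the members of its class, steps that start from two molecules, drawn from a public data set and recomputed here, share this pattern. The class takes in which changing bonds share an atom and leaves out all else in a structure; in size the members go up to 10 non-hydrogen atoms.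

What is each molecule? The alkene is isobutene: its double bond joins C8, which bears the two methyl groups, to C3, a methylene end with two hydrogens. The other partner is a methoxyamine: N5 bears the methoxy group, the hydrogen H5 and a methyl group whose carbon is C9, and H9 is one of the three hydrogens on C9.

Where does each hydrogen go? Both cross from the amine to the alkene. H9-C9 breaks and C3-H9 forms, so the hydrogen from carbon ends on the methylene end. H5-N5 breaks and C8-H5 forms, so the hydrogen from nitrogen ends on the carbon with the two methyl groups.

What becomes of the bonds between the heavy atoms? C9-N5 rises to a double bond, and C8-C3 drops to a single bond.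

What shape do the reacting atoms take? At the saddle point they form a ring of six atoms: C3, H9, C9, N5, H5 and C8.

What comes out? A methoxy imine, with two hydrogens left on C9 and none on N5, and isobutane, with one hydrogen on C8 and three on C3.

On geometries from B3LYP-D3(BJ)/def2-SVP throughout: electronic energies in the gas phase, with barriers from the separated molecules. This step's barrier is 39.8 kcal/mol at B3LYP/def2-SVP and 33.7 kcal/mol at B3LYP-D3(BJ)/def2-SVP: it moves by -6.1 kcal/mol. Its class, 62 steps computed alike, has a median of -5.6 kcal/mol for that change, with eight of ten from -6.9 kcal/mol to -4.6 kcal/mol: this step lies inside that span. For a next step of this class computed alike, add the class's median to its barrier at B3LYP/def2-SVP and allow 1.3 kcal/mol either way for the barrier at B3LYP-D3(BJ)/def2-SVP: eight of ten or more of the counted steps lay inside. If nothing is added, this step's barrier at B3LYP/def2-SVP is 6.1 kcal/mol off the one at B3LYP-D3(BJ)/def2-SVP; once the median is added the distance is 0.5 kcal/mol (the sum: 34.2 kcal/mol): within the allowance. This step is itself among the 62 steps counted.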